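How far does the computed barrier of this reaction move from one kind of calculation to another, and what do I allow for on the next one of its class?

Start with the groups that sit on the reacting atoms in the reaction as drawn: `CC[C:4](C)=[N+:9]=[N-:7].CS[C:6]#[CH:1]>>CC[C@:4]1(C)[N:9]=[N:7][C:6](SC)=[CH:1]1`. The step drawn here, read from left to right, is a 1,3-dipolar cycloaddition of a diazo compound to an alkyne.

In the diazo compound, `CC[C:4](C)=[N+:9]=[N-:7]`, the carbon C4 carries a methyl group and an ethyl group and bears no hydrogen. C4 is double-bonded to N9, which has the positive formal charge, and N9 is double-bonded to the terminal nitrogen N7, which has the negative formal charge. The alkyne, `[CH:1]#[C:6]SC`, has a triple bond between C6 and C1. C6 carries a methylthio group, with the sulfur standing directly on that carbon, and C1 is the terminal carbon, with one hydrogen.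

Now the bonds. Two new bonds form: C4-C1 joins the substituted carbon of the diazo compound to the terminal carbon of the alkyne, and N7-C6 joins the terminal nitrogen to the carbon that carries the methylthio group. No bond breaks. C4-N9 drops to a single bond, and C1-C6 drops to a double bond. N9-N7 is drawn as a double bond on both sides of the arrow.

The product, `CC[C@@:4]1(C)[CH:1]=[C:6](SC)[N:7]=[N:9]1`, is a five-membered ring of C4, N9, N7, C6 and C1 with no formal charges. C4 now bears four different groups, namely methyl, ethyl, N9 and C1, and is drawn with one defined configuration.

Barriers from the separated molecules, in electronic energy, in the gas phase, on geometries optimised at B3LYP-D3(BJ)/def2-SVP. The barrier of this step: 5.8 kcal/mol at B3LYP-D3(BJ)/def2-SVP; 7.7 kcal/mol at B3LYP-D3(BJ)/def2-TZVP; the move, +1.9 kcal/mol. Eight of ten of the 226 steps of its class computed alike show a move between +1.8 kcal/mol and +4.6 kcal/mol, with a median of +2.8 kcal/mol: this step lies inside that span. A next step of this class computed alike: its barrier at B3LYP-D3(BJ)/def2-SVP plus the class's median, give or take 1.8 kcal/mol, is what to expect at B3LYP-D3(BJ)/def2-TZVP: it held in eight of ten or more of these steps. On this step itself 5.8 kcal/mol with the median added gives 8.6 kcal/mol, 0.9 kcal/mol from the 7.7 kcal/mol at B3LYP-D3(BJ)/def2-TZVP: within that allowance.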